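Methyl groups sit on two of the reacting atoms in `C[N:1]=[N+:5]=[N-:4].CC(=O)OC[C:3]#[C:7]C>>CC(=O)OC[c:3]1[n:1](C)[n:5][n:4][c:7]1C`: N1, the substituted end of the azide, and C7, one end of the alkyne. As drawn, from left to right, this step is a 1,3-dipolar cycloaddition of an azide to an alkyne. The azide `C[N:1]=[N+:5]=[N-:4]` is a chain of three nitrogen atoms, N1, N5 and N4, in which N5 carries the formal positive charge and N4 the formal negative charge. N5 stands between the two ends of the chain and bears no carbon group. The alkyne `C[C:7]#[C:3]COC(C)=O` has its triple bond between C3 and C7. C3 bears a methylene group whose oxygen carries an acetyl group, which places the acetate ester one carbon away from the triple bond. Two bonds form: N1-C3 joins the methyl-bearing nitrogen to the methylene-bearing alkyne carbon, and N4-C7 joins the terminal nitrogen to the methyl-bearing alkyne carbon. The product `CC(=O)OC[c:3]1[c:7](C)[n:4][n:5][n:1]1C` contains a new five-membered triazole ring, in which C3 now bears N1 and C7 now bears N4. Gas phase, electronic energies, barriers from the complex of the two partners; the geometries come from B3LYP-D3(BJ)/def2-SVP. From B3LYP/def2-SVP to B3LYP-D3(BJ)/def2-SVP this step's barrier goes from 24.2 kcal/mol to 22.7 kcal/mol: by -1.5 kcal/mol. In its class 93 steps are computed alike, median move -1.0 kcal/mol; between -1.9 kcal/mol and +0.4 kcal/mol fall eight of ten moves: this step lies inside that span. In size the class's median move, -1.0 kcal/mol, stays under the allowance, so the allowance matters more; the barrier at B3LYP-D3(BJ)/def2-SVP of a next step computed alike is estimated by its barrier at B3LYP/def2-SVP with the class's median added, give or take 1.4 kcal/mol: the sum lay that near in eight of ten or more of the steps counted. This step's own barriers, 24.2 kcal/mol at B3LYP/def2-SVP and 22.7 kcal/mol at B3LYP-D3(BJ)/def2-SVP, differ by 1.5 kcal/mol; counting the median in, the sum is 23.2 kcal/mol, the distance 0.5 kcal/mol: within the allowance. The 93 steps counted include this step.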